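Here is the step on the board, class: `CCC/[N:5]=[CH:8]/[N:6](C)[C:3](C)=O>>CCC[N:5](/[CH:8]=[N:6]/C)[C:3](C)=O`. The step drawn here, read from left to right, is a 1,3-shift of an acyl group between the two nitrogens of an amidine.

On seeing these structures, the forecaster pictured one concerted event, with C3 briefly bound to both nitrogens. What does that event have to do? Read it off the drawing with me. On the left, the acetyl carbon C3 sits on N6, which also carries a methyl group, while N5 carries the propyl chain and is double-bonded to C8. On the right, the acetyl group sits on N5. So C3-N5 forms, C3-N6 breaks, N6-C8 rises to a double bond and C8-N5 drops to a single bond.

How hard should that be? The forecaster reasoned that the amidine would be a good internal nucleophile. It also reasoned that the release of N6 would assist the attack of N5 on C3. Against that, the forecaster argued that the tight cyclic arrangement of C3, N6, C8 and N5 would give poor orbital overlap, and it expected the lost amide conjugation to cost energy. The forecaster concluded that the barrier would be hard to cross at room temperature.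

And what shape should the transition state have? The forecaster reasoned that propyl and methyl would differ little in electronics, so the two ends of the path should lie close in energy. From this the forecaster inferred a nearly symmetric transition state, placed centrally along the path. It expected C3-N5 and C3-N6 to be long partial bonds of roughly equal length. It also expected C3-N6 to be slightly the shorter of the two, since the smaller substituent on the amide nitrogen should marginally favour the reactant side, but this inference is mistaken: by Hammond's postulate, a more stable reactant points to a later transition state and a longer breaking bond.

Now you can turn to the calculation. Unless something else is named, an energy here is a free energy (harmonic, 1 M) at ωB97M-V/def2-TZVP on geometries from B3LYP-D3(BJ)/def2-SVP in the gas phase, and a barrier is counted from the minimum at the reactant end of the path. How high is the climb? The calculation gives a 36.3 kcal/mol barrier in free energy (harmonic, 1 M) above the minimum at the reactant end of the path at ωB97M-V/def2-TZVP//B3LYP-D3(BJ)/def2-SVP in the gas phase. The blind forecast of 28.0 kcal/mol for the barrier in free energy (harmonic, 1 M) above the minimum at the reactant end of the path at ωB97M-V/def2-TZVP//B3LYP-D3(BJ)/def2-SVP in the gas phase was 8.3 kcal/mol too low.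

What does the top of that climb look like? The optimised structure is a true saddle point, with a single imaginary frequency of 294i cm-1. Take the bond that has to go. The path opens with C3-N6 measuring 1.41 Å at the reactant end of the path, and the saddle region then has C3-N6 measuring 1.78 Å at the transition state. The forecast of 1.85 Å for C3-N6 was 0.07 Å too long, which counts as a hit.

And the bond that has to be made? Here you find C3-N5 measuring 1.69 Å. The forecast of 1.95 Å for C3-N5 was 0.26 Å too long. The guess that C3-N6 would be the shorter of the two partial bonds did not hold. The path closes with C3-N5 measuring 1.41 Å at the product end of the path.

Which of the two bonds carries the motion across the top? C3-N5 makes up 37% of the stretching of the two forming and breaking bonds in the imaginary mode, and C3-N6 makes up 63% of the stretching of the two forming and breaking bonds in the imaginary mode.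

Next, look at the electrons. Charges are IAO charges and bond orders are Wiberg bond orders in the IAO basis, at B3LYP-D3(BJ)/def2-SVP. On the nitrogen that lets go, you begin with a charge of -0.16 e on N6 at the reactant end of the path and arrive at a charge of -0.25 e on N6 at the transition state. On the nitrogen that attacks, you begin with a charge of -0.33 e on N5 at the reactant end of the path and arrive at a charge of -0.22 e on N5 at the transition state.

What do the bond orders say at the saddle point? For the two bonds to the acetyl carbon, you read C3-N5 with a bond order of 0.63 and C3-N6 with a bond order of 0.52. Inside the amidine, you read N6-C8 with a bond order of 1.48 and C8-N5 with a bond order of 1.44.

So how far along the path is this structure? C3-N5 stands at 57% of its change in bond order. C3-N6 stands at 53% of its change in bond order. On average the two forming and breaking bonds stand at 55% of their change in bond order. The blind forecast that the transition state would be central holds: the saddle point is central.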